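How high is the barrier of this step, and how far does that number differ from one level of theory to another?

Start with the ring of five atoms that the reacting atoms form at the saddle point of `CC(C)/[CH:8]=[S+:5]/[O-:7].CC(C)[C:4]#[C:3]C>>CC(C)[C@H:8]1[S:5][O:7][C:3](C)=[C:4]1C(C)C`: C8, S5, O7, C3 and C4. The step drawn here, read from left to right, is a 1,3-dipolar cycloaddition of a sulfine (a thiocarbonyl oxide) to an alkyne.

Now read the two partners. In `CC(C)/[CH:8]=[S+:5]/[O-:7]`, C8 carries an isopropyl group and one hydrogen and is double-bonded to S5, which bears the positive charge; S5 also carries O7, which bears the negative one. In `C[C:3]#[C:4]C(C)C`, C3 and C4 are joined by a triple bond, with a methyl group on C3 and an isopropyl group on C4. Two bonds form: C8-C4 and O7-C3. C8-S5 drops to a single bond, and C4-C3 drops to a double bond. The drawn product `C[C:3]1=[C:4](C(C)C)[C@@H:8](C(C)C)[S:5][O:7]1` is a five-membered ring in which S5 and O7 stay bonded to each other.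

The saddle point and the minima on both sides were optimised at B3LYP-D3(BJ)/def2-SVP. Every other level here is a single point on those geometries. That leaves three open questions. What does going to each other level do to the barrier? How high is the barrier at each of them? And what reaction energy does each level give?

Energies are given in electronic energy at B3LYP-D3(BJ)/def2-SVP in the gas phase, unless something else is named, and a barrier is counted from the separated molecules.

Take the shifts one level at a time, beginning with the level that differs from the geometry's own in basis set alone. In electronic energy in the gas phase, the change from B3LYP-D3(BJ)/def2-SVP to B3LYP-D3(BJ)/6-31G(d)//B3LYP-D3(BJ)/def2-SVP moves the barrier, counted from the separated molecules, by 0.0 kcal/mol, which counts as about the same.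

The next two levels share one functional and differ in basis set. In electronic energy in the gas phase, the change from B3LYP-D3(BJ)/def2-SVP to M06-2X/6-311+G(d,p)//B3LYP-D3(BJ)/def2-SVP raises the barrier, counted from the separated molecules, by 5.2 kcal/mol. For its partner, in electronic energy in the gas phase, the change from B3LYP-D3(BJ)/def2-SVP to M06-2X/def2-TZVP//B3LYP-D3(BJ)/def2-SVP raises the barrier, counted from the separated molecules, by 11.0 kcal/mol.

The remaining two levels share one basis set and differ in functional. In electronic energy in the gas phase, the change from B3LYP-D3(BJ)/def2-SVP to ωB97M-V/def2-TZVP//B3LYP-D3(BJ)/def2-SVP raises the barrier, counted from the separated molecules, by 10.4 kcal/mol. For the remaining level, in electronic energy in the gas phase, the change from B3LYP-D3(BJ)/def2-SVP to ωB97X-D/def2-TZVP//B3LYP-D3(BJ)/def2-SVP raises the barrier, counted from the separated molecules, by 12.9 kcal/mol.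

Now for the barriers themselves, in the same order, opening with the geometry's own level. Keeping the structures of the saddle point and of the minima on both sides as B3LYP-D3(BJ)/def2-SVP gave them, the barrier in electronic energy above the separated molecules in the gas phase is 11.9 kcal/mol at B3LYP-D3(BJ)/def2-SVP, 11.9 kcal/mol at B3LYP-D3(BJ)/6-31G(d), 17.1 kcal/mol at M06-2X/6-311+G(d,p), 22.9 kcal/mol at M06-2X/def2-TZVP, 22.3 kcal/mol at ωB97M-V/def2-TZVP and 24.9 kcal/mol at ωB97X-D/def2-TZVP.

The reaction energies come in that order too. The list opens with a -63.4 kcal/mol reaction energy in electronic energy between the separate, relaxed molecules of the two sides at B3LYP-D3(BJ)/def2-SVP in the gas phase and continues with a -61.4 kcal/mol reaction energy in electronic energy between the separate, relaxed molecules of the two sides at B3LYP-D3(BJ)/6-31G(d)//B3LYP-D3(BJ)/def2-SVP in the gas phase. Then stand a -61.4 kcal/mol reaction energy in electronic energy between the separate, relaxed molecules of the two sides at M06-2X/6-311+G(d,p)//B3LYP-D3(BJ)/def2-SVP in the gas phase and a -50.5 kcal/mol reaction energy in electronic energy between the separate, relaxed molecules of the two sides at M06-2X/def2-TZVP//B3LYP-D3(BJ)/def2-SVP in the gas phase. It ends with a -51.5 kcal/mol reaction energy in electronic energy between the separate, relaxed molecules of the two sides at ωB97M-V/def2-TZVP//B3LYP-D3(BJ)/def2-SVP in the gas phase and a -49.3 kcal/mol reaction energy in electronic energy between the separate, relaxed molecules of the two sides at ωB97X-D/def2-TZVP//B3LYP-D3(BJ)/def2-SVP in the gas phase.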